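The ring in which the bonds change has five atoms, and the labels in the reaction as drawn mark them: `COC(=O)[C:8]#[N+:5][N-:3]C.FC(F)(F)[C:6]#[N:7]>>COC(=O)[c:8]1[n:5][n:3](C)[c:6](C(F)(F)F)[n:7]1`.

The step drawn here, read from left to right, is a 1,3-dipolar cycloaddition of a nitrile imine to a cyano group.

Which molecules stand on the left? The nitrile imine `COC(=O)[C:8]#[N+:5][N-:3]C` brings the chain of C8, N5 and N3. Its C8-N5 is a triple bond, N5 carries the formal positive charge and N3 the formal negative charge. The cyano compound `FC(F)(F)[C:6]#[N:7]` brings C6 and N7, joined by a triple bond.

What stands on the right? One molecule, the triazole `COC(=O)[c:8]1[n:5][n:3](C)[c:6](C(F)(F)F)[n:7]1`, with no formal charge on any atom.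

Which bonds are new on the product side? There are two. C8-N7 forms between the carbon end of the nitrile imine and the nitrogen of the cyano group. N3-C6 forms between the nitrogen end of the nitrile imine and the carbon of the cyano group.

Which bonds are gone? As drawn, no bond breaks outright, but two triple bonds are lost: C8-N5 drops to a double bond, and N7-C6 drops to a double bond.

What sits at the reacting atoms? The methyl ester group stands on C8, a methyl group on N3 and the trifluoromethyl group on C6.

The class is one in which two molecules become one; a reaction energy here is the product side's energy less the reactant side's, taken between the separate, relaxed molecules of the two sides; the level is B3LYP-D3(BJ)/def2-SVP in the gas phase, for geometries and harmonic frequencies too. This step has an electronic reaction energy of -90.6 kcal/mol; with zero-point energy it stands at -85.6 kcal/mol: a correction of +5.0 kcal/mol. Zero-point energy is what vibrations hold even at absolute zero; two molecules end as one, so free motion has turned into further vibrations, and the product side holds more zero-point energy. Over 22,029 computed steps of every class in which two molecules become one (up to 28 non-hydrogen atoms), the median of the corrections is +4.5 kcal/mol and four in five fall between +3.4 kcal/mol and +5.6 kcal/mol; for a step whose class is not counted, that gives: electronic reaction energy plus 4.5 kcal/mol, margin 1.1 kcal/mol. That count is mostly of cycloadditions, though, and a whole class of any kind can lie outside its margin. The 63 steps counted for this class have their median correction at +5.4 kcal/mol, and four in five of the corrections lie between +5.0 kcal/mol and +6.5 kcal/mol; this step lies at the lower end of that range. With the class known, add 5.4 kcal/mol to a further step's electronic reaction energy to get the one with zero-point energy, with a margin of 1.1 kcal/mol, as far as that range reaches from the median; both margins are on the correction between the two kinds of energy, neither on the level's own error. Here the rule by the count of molecules yields -86.1 kcal/mol and the calculation -85.6 kcal/mol: a gap of 0.5 kcal/mol, inside that rule's margin of 1.1 kcal/mol. With the class's median instead, -90.6 kcal/mol plus 5.4 kcal/mol makes -85.2 kcal/mol, 0.4 kcal/mol away from the computed -85.6 kcal/mol, inside the class's margin of 1.1 kcal/mol; here the class's rule comes nearer.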